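`[Au+:5]<-1(<-[P:2](C(C)C)(C(C)C)C(C)C)<-[C:3](#[C:7]1c1c([NH2:1])c(OC2C(c3c(cccc3)C(C=2Cl)=O)=[O:4])ccc1Cl)C`

Next to Au5 sit P2 and the alkyne carbons C3 and C7. The step: `[Au+:5]<-1(<-[P:2](C(C)C)(C(C)C)C(C)C)<-[C:3](#[C:7]1c1c([NH2:1])c(OC2C(c3c(cccc3)C(C=2Cl)=O)=[O:4])ccc1Cl)C>>[Au:5](<-[P:2](C(C)C)(C(C)C)C(C)C)[C:7]1=[C:3]([NH2+:1]c2c(OC3=C(Cl)C(=O)c4c(C3=[O:4])cccc4)ccc(Cl)c12)C`

Arrows in the drawing mark ligand atoms that lend electrons to the metal, and arrows from neighbouring carbons stand together for one side-on hold. In the starting complex Au5 bears triisopropylphosphine. A neural network potential named OrbMol v2 yielded geometries and energies. C3 carries a methyl group and C7 sits on a benzene ring, whose next carbon holds the amino group N1 with H1 on it. The carbon after that carries an ether oxygen leading to a chlorinated naphthoquinone, and O4 is one of its carbonyl oxygens. A chlorine sits on the other ring carbon next to the one bearing C7. What happens here is the attack of an ortho heteroatom on an aryl alkyne bound to gold. As the drawing has it, C3-N1 forms, and Au5-C3 breaks, and that closes a new ring. The complex holds a single positive charge overall, and no counterion was included. In the end form N1 holds both its hydrogens, and Au5 keeps P2 and C7.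

The forecaster was given the structures, the type of step, the method and a remark on the start, but no number. The forecaster took the bulky, strongly donating phosphine as keeping the metal linear and making the cation a moderate electrophile, with its main job being to help gold slip onto C7, while the methyl on C3 helped by steadying positive charge at that carbon. Against this it judged N1 a poor nucleophile, its lone pair shared with an arene that carried an aryloxy group and a chlorine, with the chloroquinone unit pulling further. It also saw the ring closure as awkward, as the rigid alkyne had to bend and N1 had to pyramidalise and lose its conjugation with the ring, and from all this it settled on a moderate barrier. The forecaster reasoned that, with no base present, both hydrogens stayed on N1, no aromatic indole formed yet, and the gain from the new carbon-nitrogen and gold-carbon sigma bonds was partly offset by losing the strong hold of cationic gold on the alkyne and by ring strain. Nearby quinone or ether oxygens might lend some hydrogen-bond help to the acidic ammonium, and it committed to a mildly downhill change. With such a modest driving force it placed the saddle point roughly central, with gold stretched away from C3 as it slipped to C7.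

Now the calculation, starting with the bond that forms. C3-N1 is 2.33 Å at the saddle point and 1.50 Å after the step. The guess for C3-N1 in the transition structure, 2.00 Å, turned out 0.33 Å too short. The bond that breaks comes next. Au5-C3 goes from 2.30 Å before the step to 2.69 Å at the transition state and to 3.06 Å after the step. The forecast of 2.70 Å for Au5-C3 in the transition structure proved 0.01 Å too long. Then the carbon that keeps the gold. Au5-C7 is 2.30 Å before the step, 2.12 Å in the transition state and 2.07 Å after the step. Then the alkyne itself. C7-C3 runs from 1.22 Å through 1.25 Å in the transition state to 1.34 Å. Angles go in my notes as well. The angle Au5-C7-C3 reads 103° at the transition state, against 75° before the step and 127° after the step. The angle P2-Au5-C7 goes from 177° at the saddle point to 179° after the step. One contact outside the new ring is worth writing down too, between a hydrogen on N1 and the quinone carbonyl. Before the step the distance H1···O4 is 2.7 Å, at the saddle point 2.2 Å, after the step 1.8 Å.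

On to the energies. OrbMol v2 was fitted to ωB97M-V/def2-TZVPD, and a small network trained at this level on similar steps corrected its electronic energies. Zero-point energy is left out of the electronic energies. Numbers mean gas-phase electronic energy, measured from the starting minimum. The step takes a climb of 13.0 kcal/mol to the saddle point. A single initial conformer stands behind the barrier. Counted from the start, the final form is 10.7 kcal/mol lower. The guess for the barrier, 14.0 kcal/mol, turned out 1.0 kcal/mol too high. The guess for end minus start, -5.0 kcal/mol, proved 5.7 kcal/mol too high.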